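In the step `COC[C:8]1=[CH:3][S:2][C:7](C)(C)[CH:9]=[CH:1]1>>COC/[C:8]([CH:3]=[S:2])=[CH:1]/[CH:9]=[C:7](C)C`, one bond has to break, S2-C7, and none has to form. The reactant is a six-membered ring with one sulfur atom in it. C7, the saturated carbon bonded to S2, carries two methyl groups, and C8 carries a methoxymethyl group. Among the bonds already present, S2-C3, C7-C9 and C1-C8 each rise to a double bond, and C9-C1 and C8-C3 each drop to a single bond. Read along the open chain, C3 bears S2 as a thiocarbonyl sulfur, C8 bears the methoxymethyl group, and C7 stands at the end with its two methyl groups. The step drawn here, read from left to right, is a six-electron ring opening of a 2H-thiopyran, in which the bond from sulfur to the saturated ring carbon breaks, to an open-chain thiocarbonyl compound with a cis middle double bond.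

The drawings name the bonds that change; they carry no energy. The structures of the saddle point and of the minima on both sides were optimised at B3LYP-D3(BJ)/def2-SVP in the gas phase, and every other level in this discussion is a single-point calculation on those structures. How high is the barrier at the level of the optimisation? What reaction energy goes with it? What do the other levels give for this saddle point, and by how much does each barrier differ from that of the optimisation level?

Energies are given in electronic energy at B3LYP-D3(BJ)/def2-SVP in the gas phase, unless something else is named, and a barrier is counted from the reactant at its lowest located minimum. The passage over the saddle point costs a 23.8 kcal/mol barrier above the reactant at its lowest located minimum, in electronic energy at B3LYP-D3(BJ)/def2-SVP in the gas phase. Between the ring and the open-chain compound lies a 10.6 kcal/mol reaction energy between the reactant and the product, each at its lowest located minimum, in electronic energy at B3LYP-D3(BJ)/def2-SVP in the gas phase.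

The next level keeps the basis set of the optimisation and changes the functional. What does it give for this saddle point? Single-point energies on the optimised structures yield a 28.0 kcal/mol barrier above the reactant at its lowest located minimum, in electronic energy at PBE0-D3(BJ)/def2-SVP//B3LYP-D3(BJ)/def2-SVP in the gas phase. The ring and the open chain are separated by a 15.2 kcal/mol reaction energy between the reactant and the product, each at its lowest located minimum, in electronic energy at PBE0-D3(BJ)/def2-SVP//B3LYP-D3(BJ)/def2-SVP in the gas phase. From B3LYP-D3(BJ)/def2-SVP to PBE0-D3(BJ)/def2-SVP//B3LYP-D3(BJ)/def2-SVP the barrier, counted from the reactant at its lowest located minimum, rises by 4.2 kcal/mol; both barriers are in electronic energy in the gas phase.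

Two levels remain, and they share a basis set that differs from that of the optimisation. Taking the first of them, the saddle point of the ring opening stands at a 30.8 kcal/mol barrier above the reactant at its lowest located minimum, in electronic energy at M06-2X/def2-TZVP//B3LYP-D3(BJ)/def2-SVP in the gas phase. The reaction energy of the step comes out as a 15.7 kcal/mol reaction energy between the reactant and the product, each at its lowest located minimum, in electronic energy at M06-2X/def2-TZVP//B3LYP-D3(BJ)/def2-SVP in the gas phase. From B3LYP-D3(BJ)/def2-SVP to M06-2X/def2-TZVP//B3LYP-D3(BJ)/def2-SVP the barrier, counted from the reactant at its lowest located minimum, rises by 7.0 kcal/mol; both barriers are in electronic energy in the gas phase.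

The remaining level places the same saddle point at a 30.7 kcal/mol barrier above the reactant at its lowest located minimum, in electronic energy at ωB97X-D/def2-TZVP//B3LYP-D3(BJ)/def2-SVP in the gas phase. For the ring and the open chain it yields a 15.2 kcal/mol reaction energy between the reactant and the product, each at its lowest located minimum, in electronic energy at ωB97X-D/def2-TZVP//B3LYP-D3(BJ)/def2-SVP in the gas phase. From B3LYP-D3(BJ)/def2-SVP to ωB97X-D/def2-TZVP//B3LYP-D3(BJ)/def2-SVP the barrier, counted from the reactant at its lowest located minimum, rises by 6.9 kcal/mol; both barriers are in electronic energy in the gas phase.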